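`CC(C)(C)O[C:7](=[CH2:4])[CH2:2][Se@@:6](C)=[O:8]>>CC(C)(C)O[C:7]([CH2:4][O:8][Se:6]C)=[CH2:2]`

`COC(=O)c1ccc([C:7](=[CH2:4])[CH2:2][Se@:6](C)=[O:8])cc1>>COC(=O)c1ccc([C:7]([CH2:4][O:8][Se:6]C)=[CH2:2])cc1`

Taken from left to right as drawn, each of the two reactions is a [2,3]-sigmatropic rearrangement of an allylic sulfoxide or selenoxide (the Mislow-Evans type).

One group is all that separates the two structures: the tert-butoxy member has a tert-butoxy group on C7, joined through its oxygen, and the 4-(methoxycarbonyl)phenyl member has a 4-(methoxycarbonyl)phenyl group there, joined through a ring carbon. On the left-hand side of each reaction stands an allylic selenoxide: Se6 carries O8 and a methyl group and is bonded to C2, and C2 is bonded to C7, which is doubly bonded to the end carbon C4. On the right-hand side stands an open-chain isomer in which C4 carries O8, O8 carries Se6, and C2 is now the methylene end of the double bond at C7. The bond changes are the same in both members. The right-hand side has a new bond, C4-O8, and C2-Se6 is lost. C7-C2 rises to a double bond, C4-C7 drops to a single bond, and Se6-O8 drops to a single bond. The changed group sits on C7 on both sides of both reactions. C7 is itself an atom whose bonds change, and it stands next to C2 and to C4. In the 4-(methoxycarbonyl)phenyl member, the ester group stands on the ring position across from C7.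

Reaction energies are ranked with their signs, the more negative being the lower, and not ranked at 1.0 kcal/mol or less apart; both reaction energies are defined alike: the difference between the reactant and the product, each at its lowest located minimum, with the left-hand side subtracted; the reaction energies compared are electronic ones, from the single level B3LYP-D3(BJ)/def2-SVP; the structures of reactants and products were optimised once, in the gas phase, and both media use them.

For the reaction energy in the gas phase the calculation returns -16.8 kcal/mol for the tert-butoxy member and -19.5 kcal/mol for the 4-(methoxycarbonyl)phenyl member: a difference of 2.7 kcal/mol, and the 4-(methoxycarbonyl)phenyl member lies lower.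

The reaction energies in a conductor-like polarizable continuum model of toluene are -14.4 kcal/mol (the tert-butoxy member) and -16.6 kcal/mol (the 4-(methoxycarbonyl)phenyl member); the two differ by 2.2 kcal/mol, with the 4-(methoxycarbonyl)phenyl member the lower.

The 4-(methoxycarbonyl)phenyl member's reaction energy less the tert-butoxy member's equals the energy of an exchange on paper, in which the 4-(methoxycarbonyl)phenyl member's reaction runs forwards and the tert-butoxy member's backwards.

On going from the gas phase to the conductor-like model of toluene the reaction energy of the tert-butoxy member shifts by +2.4 kcal/mol, the one of the 4-(methoxycarbonyl)phenyl member by +2.9 kcal/mol: the difference goes from -2.7 kcal/mol to -2.2 kcal/mol, a change of 0.5 kcal/mol.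

The count for this class covers 66 pairs built from 59 reactions: a reaction energy shifts by 2.4 kcal/mol in the median, a difference by 0.2 kcal/mol (sizes only); eight in ten differences change by 0.5 kcal/mol at most; a lower member is named in the gas phase in 39 pairs; in the conductor-like model of toluene that member stays lower in 29, gives way in none, and the call is too close in 10; this pair is one of the pairs counted for the class.

Looking ahead to the next pair of this class, the difference in the gas phase serves as the estimate in the conductor-like model of toluene, to within 0.5 kcal/mol eight times out of ten; in 29 of the 39 ranked pairs the lower member stays the same; single reaction energies are shifted at least twice as much, 2.4 kcal/mol against 0.2 kcal/mol in the median; the counts compare one setting with the other and give no verdict on the continuum model.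

This pair: a change of 0.5 kcal/mol in the difference, within the 0.5 kcal/mol that covers eight pairs in ten; and the 4-(methoxycarbonyl)phenyl member keeps the lower reaction energy from the gas phase to the conductor-like model of toluene.

How often such an estimate holds was counted on some computed cases of the class; for further cases it may hold less often.

The gas-phase reaction energies are better taken from ωB97M-V/def2-TZVP, which on the same geometries gives -12.8 kcal/mol for the tert-butoxy member and -14.2 kcal/mol for the 4-(methoxycarbonyl)phenyl member. In toluene, by the same solvent shifts as above, they become -10.4 kcal/mol for the tert-butoxy member and -11.3 kcal/mol for the 4-(methoxycarbonyl)phenyl member, so there the two reaction energies are too close to rank.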